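`CCC(=O)c1cc[n:6][c:8]([N:5]=[N+:9]=[N-:2])c1`

Notes to self, starting at the reacting atoms: C8 carries the azide chain N5, N9, N2, and its ring neighbour is the pyridine nitrogen N6, all in `CCC(=O)c1cc[n:6][c:8]([N:5]=[N+:9]=[N-:2])c1>>CCC(=O)c1cc[n:6]2[c:8](c1)[n:5][n:9][n:2]2`. As drawn, from left to right, this step is an azide-tetrazole ring closure. The other ring neighbour of C8 is a carbon with one hydrogen, and the next carbon along, across the ring from N6, carries the propanoyl group, a ketone whose carbonyl carbon is bonded straight to the ring. In the azide chain, N9 has the formal plus charge and N2 the formal minus charge. N6 has two ring bonds in the reactant and no substituent. The bond N6-N2 forms, joining the end nitrogen of the chain to the ring nitrogen. C8-N5, a single bond in the azide, gains double-bond character. The product has no formal charges. N6 has three bonds there, and it belongs to both the six-membered ring and a new five-membered ring of N6, C8, N5, N9 and N2, the two rings fused along the bond between N6 and C8. A barrier is counted from the reactant at its lowest located minimum; one level serves throughout, B3LYP-D3(BJ)/def2-SVP, and the energies are electronic; a solvent model enters by single points alone, on the geometries optimised in the gas phase. This step has a barrier of 20.6 kcal/mol in the gas phase and one of 19.5 kcal/mol in a conductor-like polarizable continuum model of acetonitrile, and the shift is -1.1 kcal/mol. Taking the 414 counted steps of the class together, eight of ten shifts lie from -1.8 kcal/mol to -0.5 kcal/mol, around a median of -1.2 kcal/mol; this step is one of the counted; it lies within that span. Turning to a further step of this class, take 1.2 kcal/mol off its barrier in the gas phase to estimate the one in the conductor-like model of acetonitrile, in most cases within 0.7 kcal/mol, the span's greatest distance from the median; the margin takes up the spread of the shift: how near a continuum model comes to a real solvent is another matter; the margin of this class is larger than half of its median shift (0.7 kcal/mol against 1.2 kcal/mol): in eight of ten counted steps the barrier shifts the same way, by -1.8 kcal/mol at one end and -0.5 kcal/mol at the other. Worked through for this step, 20.6 kcal/mol less 1.2 kcal/mol equals 19.4 kcal/mol; the barrier computed in the conductor-like model of acetonitrile is 19.5 kcal/mol, a distance of 0.1 kcal/mol, inside the margin; with nothing taken off the gap would be 1.1 kcal/mol.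

How often such an estimate holds was counted on some computed cases of the class; for further cases it may hold less often.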